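The starting molecule is `N#COC1(N)CO1`, and with labels on its atoms `[N:5]#[C:9][O:4][C:3]1([NH2:8])[O:10][CH2:6]1`. As drawn it is an epoxide, a three-membered ring of two carbons and one oxygen. The ring atoms are C3, O10 and the methylene carbon C6. C3 carries two groups outside the ring: the amino nitrogen N8, and the oxygen O4 of a cyanate group. O4 in turn holds the cyano carbon C9, which is triply bonded to N5. Every neighbour of C3 but C6 is a heteroatom, and C6 bears nothing but its two hydrogens.

What does the opening step change in this drawing? On the bonds: in step 1 C6-C9 forms and C6-C3 and C9-O4 break. Set side by side, the two drawings say it plainly. In the reactant the cyano carbon C9 hangs on O4; in the product it hangs on C6. In the reactant C6 is tied to C3 and closes the ring; in the product the only link between them is O10. The reacting atoms C3, O4, C9 and C6 form a ring of four atoms at the saddle point.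

The product of this step is `N#CCOC(N)=O`, with labels `[N:5]#[C:9][CH2:6][O:10][C:3](=[O:4])[NH2:8]`. The epoxide ring has opened, and the molecule is a plain chain. Reading it from the cyano side: N5, C9, the methylene C6, the oxygen O10, then C3 with O4 and N8 on it. C3-O4 rises to a double bond. C3 is the carbonyl carbon of a carbamate, with O10 on one side and the amino group N8 on the other. The cyano group has kept its triple bond as drawn; what has changed is the atom it hangs on.

How far has each of these bonds come in the one picture at the saddle point? A word on the measures: the charges are IAO charges and the bond orders are of Wiberg's kind, in the IAO basis, at B3LYP-D3(BJ)/def2-SVP on the data set's geometries. The ring bond that breaks shows a C6-C3 bond order of 0.30 at the saddle point of step 1, and the new carbon-carbon bond shows a C6-C9 bond order of 0.29. The bond from the cyano carbon to its oxygen comes out with a C9-O4 bond order of 0.96, and next to it stands a C3-O4 bond order of 1.01. In lengths the optimised structure has C6-C3 at 1.96 Å and C9-O4 at 1.36 Å and C6-C9 at 2.16 Å. And what do the atoms do between this picture and the two sides?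

Which of several like atoms carries a label into the next step is our convention, no finding; otherwise an atom keeps its label throughout.

The second step takes up `[N:5]#[C:9][CH2:6][O:10][C:3]([NH2:8])=[O:4]` as its reactant. In the drawn chain N8 stands at one terminus and the cyano group, C9 and N5, at the other; between them come C3, O10 and C6. On the bonds: in step 2 N8-C9 and C6-N5 form and C6-O10 and C3-N8 break. The reacting atoms N8, C9, N5, C6, O10 and C3 form a ring of six atoms at the saddle point. In the reactant N8 is bonded to C3, in the product to C9. In the reactant C6 is bonded to O10, in the product to N5.

Two molecules come of it, `NC1=NC1` and `O=C=O`, with labels `[N:5]1=[C:9]([NH2:8])[CH2:6]1` and `[O:4]=[C:3]=[O:10]`. The one is a three-membered ring again, this time of two carbons and one nitrogen, with an amino group outside it. Its ring atoms are N5, C9 and C6. N8 stands on C9, and the bond between C9 and N5, triple in the reactant, is drawn double. The other molecule is carbon dioxide: C3 between O4 and O10, with a double bond drawn to each.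

Where does each bond stand at this saddle point? For the two new bonds the calculation finds an N8-C9 bond order of 0.76 at the saddle point of step 2 and a C6-N5 bond order of 0.45. The two breaking bonds show a C6-O10 bond order of 0.31 and a C3-N8 bond order of 0.61. The two bonds that only change their order have a C9-N5 bond order of 2.16 and a C3-O10 bond order of 1.50. The lengths that go with them are N8-C9 at 1.55 Å and C6-N5 at 2.19 Å and C6-O10 at 2.02 Å and C3-N8 at 1.71 Å.

From the first structure to the last, by the labels: C6-C9, N8-C9 and C6-N5 are there at the end and were not at the start; C6-C3, C9-O4, C6-O10 and C3-N8 were there at the start and are not at the end.

How do the heights of this road look when its two steps are laid end to end?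

What is given here are electronic energies, without zero-point or thermal corrections, at B3LYP-D3/TZVP in the gas phase, and a barrier counts from the side before its step, each molecule optimised on its own. Energies: the RGD1 data set's own, at B3LYP-D3/TZVP; bond orders and charges: ours, at B3LYP-D3(BJ)/def2-SVP on its geometries; the set tied each saddle point to its reaction by a trained classifier and reports no path followed from any of them at a DFT level. The data set lists step 1 in the opposite direction: there the side told here as the reactant is listed as the product, and the barrier told here is counted from the data set's own energies of the saddle point and of that side. Each step is an entry of its own in the data set; we have joined them: one entry's product is the next entry's reactant, and its energies in the two entries agree within 0.05 kcal/mol. Whether a molecule would take this road, the numbers do not say. The profile in kcal/mol, heights counted from the starting molecule: step 1, a barrier of 52.3 to a saddle point at 52.3, product at -57.3; step 2, a barrier of 78.1 to a saddle point at 20.8, products at -32.9.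

On the two barriers: step 2 has the largest barrier, 78.1 kcal/mol, which is also the largest rise to any later saddle point: judged by electronic energy, it is the slowest step of this chain. A point to keep apart from that: the highest point of this chain, the saddle point of step 1, does not belong to its slowest step: the largest barrier is step 2's. On the top of the profile: the saddle point of step 1, 52.3 kcal/mol above the starting molecule, is the highest point of this chain. The bookkeeping for the second saddle point: the product of step 1 lies 57.3 kcal/mol below the starting molecule; step 2's barrier is 78.1 kcal/mol; so its saddle point lies 20.8 kcal/mol above the starting molecule. As for the rise: from the product of step 1 to the saddle point of step 2 this chain rises by 78.1 kcal/mol: the largest rise from any of its points to a later saddle point. And at the close: the end of this chain lies 32.9 kcal/mol below the starting molecule.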